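Start with what the drawing settles: `O=c1o[cH:7][cH:3][c:4](-c2ccccc2)[cH:6]1.[CH:5]#[CH:1]>>O=C1O[C@@H:7]2[CH:3]=[C:4](c3ccccc3)[C@H:6]1[CH:5]=[CH:1]2`. The ring oxygen is bonded to C7, the carbonyl carbon to C6, and C4 carries the phenyl group, with C3 between C4 and C7. The new bonds are C6-C5 and C7-C1. The other member starts from `CS[C:1]#[CH:5]`, where a methylthio group replaces the hydrogen on C1. That group stands directly on an atom of a forming bond, and C5 keeps its hydrogen.

What should such a change do? The forecaster reasoned that the sulfur lone pair would conjugate with the triple bond and raise its occupied orbital. The forecaster argued that the ring would accept density at C6, mistaking that carbon for the diene's electrophilic end, which in this ring is C7, and that the donor on C1 would place nucleophilic character on C5. The forecaster thought that the polarizability of sulfur would also help. A cost at the C7-C1 bond was expected to offset part of this. The forecaster concluded that the methylthio member would have the lower barrier, and it guessed a size for the gap.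

One convention comes before any energy: barriers are counted from the separated molecules; unless something else is named they are given in electronic energy, in the gas phase, at ωB97M-V/def2-TZVP//B3LYP-D3(BJ)/def2-SVP. The blind forecast that the methylthio member would have the lower barrier holds: the barrier in electronic energy above the separated molecules at ωB97M-V/def2-TZVP//B3LYP-D3(BJ)/def2-SVP in the gas phase for the hydrogen member, 23.1 kcal/mol, is higher than that for the methylthio member, 20.4 kcal/mol. On the size of the gap, the blind forecast of 3.0 kcal/mol for the gap by which the methylthio member would lie below the other, both barriers taken in electronic energy above the separated molecules at ωB97M-V/def2-TZVP//B3LYP-D3(BJ)/def2-SVP in the gas phase, came out 0.3 kcal/mol too large, which counts as a hit. Stated as one difference between the members, the barrier in electronic energy above the separated molecules at ωB97M-V/def2-TZVP//B3LYP-D3(BJ)/def2-SVP in the gas phase of the methylthio member lies 2.7 kcal/mol below that of the hydrogen member.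

What has to be known next is what differs at the transition state. The methylthio group stands on C1. The distance to ask about is C7-C1. C7-C1 at the transition state of the methylthio member, 2.33 Å, is longer than that bond at the transition state of the hydrogen member, 2.22 Å. What of the other forming bond, C6-C5? C6-C5 at the transition state of the hydrogen member, 2.23 Å, is longer than that bond at the transition state of the methylthio member, 2.15 Å. And how do the two distances compare inside each member? C6-C5 at the transition state of the hydrogen member, 2.23 Å, and C7-C1, 2.22 Å, are about the same, while C6-C5 at the transition state of the methylthio member, 2.15 Å, is shorter than C7-C1, 2.33 Å.

Distances are geometry, and a sceptic wants a second measure. One definition comes first: bond orders are Wiberg bond orders in the IAO basis, at B3LYP-D3(BJ)/def2-SVP. C7-C1 and C6-C5 are about equally far along at the transition state of the hydrogen member. How evenly do the bonds change in the two members? The synchronicity at the transition state of the methylthio member, 0.87, is smaller than that at the transition state of the hydrogen member, 1.00. How far have they come on average? The mean share of their change in bond order that the two forming bonds have made at the transition state of the hydrogen member, 34%, and that at the transition state of the methylthio member, 33%, are about the same. Where on the path do these structures stand? The transition state is early in both members. And where does the step end? The reaction energy in electronic energy between the separate, relaxed molecules of the two sides at ωB97M-V/def2-TZVP//B3LYP-D3(BJ)/def2-SVP in the gas phase for the methylthio member, -41.7 kcal/mol, is lower than that for the hydrogen member, -40.1 kcal/mol.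

Does the C7-C1 distance at the transition state go along with the barrier here?

In this pair the lower barrier in electronic energy above the separated molecules at ωB97M-V/def2-TZVP//B3LYP-D3(BJ)/def2-SVP in the gas phase goes with the longer C7-C1 distance at the transition state.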